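Between two kinds of calculation on one set of geometries, what is the barrier of the step `C[CH2:8][CH:6](C(O)(O)[C:7](O)=[O:2])[OH:3]>>C[CH2:8][C:7](O)(C(O)(O)[CH:6]=[O:3])[OH:2]`, where does it stand in its class, and what is to be allowed for on a next step of that class? C7-C8 and O2-H3 must form; C8-C6 and O3-H3 must break. What changes in this step is this: a carbon-carbon bond forms, a hydrogen-oxygen bond forms, a carbon-carbon bond breaks, a hydrogen-oxygen bond breaks, a carbon-oxygen single bond becomes a double bond and a carbon-oxygen double bond becomes a single bond; the class of this step holds steps that start from one molecule, taken from two public data sets and computed anew, that share one pattern of such changes with it. Membership goes by the changing bonds and by which of them share an atom, not by what else the molecule bears; the largest member has 10 non-hydrogen atoms.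

The reactant is an open chain of five carbons that ends in a carboxylic acid group. C7 is the acid carbon: it bears the doubly bonded O2, a hydroxyl group and the neighbouring chain carbon, which carries two hydroxyl groups of its own. That unlabelled carbon links C7 to C6, and the two labelled carbons stand one carbon apart with no bond between them. C6 is a secondary alcohol carbon: it bears one hydrogen, the oxygen O3 with its hydrogen H3, and C8. C8 is the methylene carbon of an ethyl group, and it bears two hydrogens and the terminal methyl group. At the saddle point the reacting atoms form a ring of six atoms: C6, O3, H3, O2, C7 and C8. C6-O3 rises to a double bond and C7-O2 drops to a single bond. The product is an aldehyde: C6 now bears one hydrogen and the doubly bonded O3, while C7 now bears the ethyl group through C8 and two hydroxyl groups, one of them O2 with the former H3.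

The geometries come from B3LYP-D3(BJ)/def2-SVP; the barriers, electronic energies in the gas phase, count from the minimum at the reactant end of the path. This step's barrier is 76.1 kcal/mol at B3LYP/def2-SVP and 74.9 kcal/mol at B3LYP-D3(BJ)/def2-SVP: it moves by -1.2 kcal/mol. Its class, 178 steps computed alike, has a median of -0.9 kcal/mol for that change, with eight of ten from -1.9 kcal/mol to 0.0 kcal/mol: this step lies inside that span. A median move of -0.9 kcal/mol is less than the scatter around it: the allowance counts for more than the median; for a next step computed alike expect the barrier at B3LYP-D3(BJ)/def2-SVP within 1.0 kcal/mol of its barrier at B3LYP/def2-SVP plus the class's median: the sum lay that near in eight of ten or more of the steps counted. With nothing added this step's barrier at B3LYP/def2-SVP lies 1.2 kcal/mol from the one at B3LYP-D3(BJ)/def2-SVP; the class's median brings it to 75.2 kcal/mol, which is 0.3 kcal/mol off: within the allowance. This step belongs to the 178 steps counted.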